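`c1cc([C@@H:6]2[CH:9]=[CH:7][CH2:8][N:2]=[N:1]2)co1>>c1cc(/[CH:6]=[CH:9]\[CH:7]=[CH2:8])co1.[N:1]#[N:2]`

`CC(C)(C)[C@@H:6]1[CH:9]=[CH:7][CH2:8][N:2]=[N:1]1>>CC(C)(C)/[CH:6]=[CH:9]\[CH:7]=[CH2:8].[N:2]#[N:1]`

The two reactions drawn here belong to one class: read from left to right, each is a retro-Diels-Alder loss of dinitrogen from a 3,6-dihydropyridazine to a diene.

What stays the same in the 3-furyl member and the tert-butyl member is the ring and every bond that changes. Each starts from a six-membered ring of four carbons and two nitrogens: C6 is joined to N1, N1 to N2 by a double bond, N2 to C8, C8 to C7, C7 to C9 by a double bond, and C9 back to C6. C8 is a methylene carbon, and C6 bears one hydrogen and one further group. The two bonds that break are C6-N1 and C8-N2, in the same step. No bond forms between atoms that were unbonded. Within the ring, N2-N1 rises to a triple bond, C6-C9 and C7-C8 each rise to a double bond, and C9-C7 drops to a single bond. The one group that is changed is the group on C6: a 3-furyl group in the 3-furyl member, a tert-butyl group in the tert-butyl member. It sits directly on a reacting atom, at one end of a bond that breaks, while C8, at the other breaking bond, bears hydrogens alone. The products are dinitrogen, from N1 and N2, and an open-chain diene with the group at its C6 terminus and a methylene end at C8.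

At 1.0 kcal/mol or less a gap counts as too close to call; the barriers are given in electronic energy, all of them at B3LYP-D3(BJ)/def2-SVP; the energies in both media rest on the geometries optimised in the gas phase; a barrier means, for both members, the height above the reactant at its lowest located minimum. The 3-furyl member comes to a barrier of 8.5 kcal/mol in the gas phase, the tert-butyl member to one of 16.4 kcal/mol; the 3-furyl member's is the lower by 7.9 kcal/mol. In a conductor-like polarizable continuum model of acetonitrile the calculation gives 10.8 kcal/mol for the 3-furyl member and 18.7 kcal/mol for the tert-butyl member; the gap is 7.9 kcal/mol, and the lower barrier is the 3-furyl member's. The change from the gas phase to the conductor-like model of acetonitrile moves the 3-furyl member's barrier by +2.3 kcal/mol and the tert-butyl member's by +2.3 kcal/mol; the gap, the tert-butyl member's barrier less the 3-furyl member's, stays at +7.9 kcal/mol: unchanged to the tenth. For the 315 pairs counted in this class, which 253 reactions make up, barriers move by 1.9 kcal/mol in the median, gaps by 0.4 kcal/mol, each taken without its sign; in eight of ten pairs the gap moves by 0.8 kcal/mol at most; of the 144 pairs whose gap is called in the gas phase, the order in the conductor-like model of acetonitrile is the same in 124, the reverse in 1 and too close to call in 19; this pair is one of those counted. When a further pair of the class is taken up, carry the gap over from the gas phase to the conductor-like model of acetonitrile unchanged and allow 0.8 kcal/mol, which covers eight cases of ten; against a gap's 0.4 kcal/mol, a barrier's own median move is 1.9 kcal/mol: twice as much or more; the 0.8 kcal/mol comes from the spread of the gaps' moves and says nothing of the error of the continuum model. Here the gap moves by 0.0 kcal/mol, which is within the allowance of 0.8 kcal/mol; and the order stands: the lower barrier is the 3-furyl member's in the gas phase and in the conductor-like model of acetonitrile.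

How often such an estimate holds was counted on some computed cases of the class; for further cases it may hold less often.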